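The groups next to the metal come first, read from this step. `[Rh+2:1]<-1<-2<-3<-4([O:4]C(=[O:6])C)(<-[c]5([c]1([c]4(C)[c-]3([c]25C)C)C)C)<-[n:3]1c([nH]c(c2c1ccc(N1CCCC1)c2)=O)-c1[cH:5]c2ccccc2cc1>>[Rh+2:1]<-1<-2<-3<-45(<-[n:3]6c([nH]c(=O)c7c6ccc(c7)N6CCCC6)-c6ccc7ccccc7[c:5]56)(<-[O:4]=C(C)[OH:6])<-[c]5([c]4(C)[c]3(C)[c]2(C)[c-]15C)C` The ligands of Rh1 at the start include pentamethylcyclopentadienyl and acetate. N3 of the quinazolinone, which carries a pyrrolidine on its benzene ring, is the third group on Rh1. The neural network potential OrbMol v2 supplied structures and energies. Arrows in the drawing mark ligand atoms that lend electrons to the metal, and arrows from neighbouring carbons stand together for one side-on hold. The naphthalene on the carbon beside N3 holds C5 at the position next to its ring fusion, with H5 on it, and O6 is the carbonyl oxygen at the end of the acetate held through O4. Though it is not drawn, at the start C5 is in contact with Rh1. What happens here is a metalation of an aromatic carbon by rhodium, with the proton passed to a bound carboxylate. By the drawing, Rh1-C5 and H5-O6 form, and C5-H5 breaks. Afterwards Rh1, N3, two carbons and C5 make a ring of five atoms, and acetic acid stays on Rh1 through O4. The whole bears a single positive charge, and no counterion was included.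

The forecaster had the drawing, the kind of step and a note on the starting form, and no number. It took the metal for a cationic, electron-poor centre with C5 already nearby, so that much of the cost of bringing the arene in was paid, and it pictured one concerted transfer of H5 to the pendant O6 through a six-membered arrangement, an easy kind of step on such a cation that called for a modest barrier. It thought the pyrrolidine, pushing electron density through the quinazolinone into N3, would matter little. It judged C5, next to the ring fusion of the naphthalene, electronically reactive, yet it expected the neighbouring hydrogen to press against the methyl groups of the ring ligand once the metallacycle flattened, and the fused heterocycle to add crowding, nudging barrier and product energy up a little. Weighing the strong new bond to C5 and the chelate against the lost anionic acetate bond and the strain, it settled on a nearly thermoneutral step, perhaps slightly downhill. At the saddle point it pictured the bond from Rh1 to C5 nearly formed and the bond from C5 to H5 well stretched, with the hydrogen roughly midway to O6.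

Now the calculation. OrbMol v2 approximates ωB97M-V/def2-TZVPD, and a small network trained at that level on like steps corrected the electronic energies. The electronic energies hold no zero-point energy, and a hydrogen moves in this step. The measure is gas-phase electronic energy, from the starting minimum. The path crosses a saddle point 7.3 kcal/mol above the start. One initial conformer lies behind the barrier. The barrier is counted from the form with one free carboxylate arm, not from the chelate. The guess for the barrier, 10.5 kcal/mol, proved 3.2 kcal/mol too high. The second minimum sits 7.5 kcal/mol below the first, and for the end minus the start the guess came to -1.0 kcal/mol, 6.5 kcal/mol too high. That leaves 14.8 kcal/mol for the reverse step.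

Then the geometry, atom by atom. Rh1-C5 runs from 2.65 Å through 2.22 Å in the transition structure to 2.05 Å. On Rh1-C5 at the saddle point the forecaster said 2.20 Å, which is 0.02 Å too short. C5-H5 is 1.09 Å in the first minimum and 1.33 Å in the transition state. The guess for C5-H5 in the transition structure, 1.35 Å, was 0.02 Å too long. At the saddle point H5-O6 is 1.31 Å, in the second minimum 0.98 Å. The angle C5-H5-O6 is 167° in the transition structure. Rh1-O4 comes to 2.11 Å at the transition state, against 2.05 Å in the first minimum and 2.18 Å in the second minimum. Rh1-N3 is 2.13 Å in the first minimum, 2.11 Å in the transition structure and 2.10 Å in the second minimum. The angle O4-Rh1-C5 measures 99° in the transition structure. The angle N3-Rh1-C5 passes from 76° in the transition structure to 78° in the second minimum.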